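Start with the groups on the reacting atoms, in the reaction as drawn: `FC(F)(F)[C:9]([O:7][C@@H:4](C1CC1)[CH:6]=[CH2:5])=[NH:1]>>FC(F)(F)[C:9](=[O:7])[NH:1][CH2:5]/[CH:6]=[CH:4]\C1CC1`. In the left-hand molecule, C9 carries a trifluoromethyl group, has a single bond to O7 and a double bond to N1, and N1 bears one hydrogen. O7 links C9 to C4. C4 is a stereocentre as drawn: it carries a cyclopropyl ring and one hydrogen, and it is joined to C6 of a vinyl group that ends in the methylene carbon C5. The step drawn here, read from left to right, is a [3,3]-sigmatropic rearrangement of an allylic imidate to an amide (the Overman type). The right-hand molecule is an amide with C9 as its carbonyl carbon, and N1 bears one hydrogen and an alkenyl chain attached through C5. The new bond on this side is N1-C5, and the bond that is gone is O7-C4. C9-O7 rises to a double bond, and N1-C9 drops to a single bond. C4-C6 rises to a double bond, and C6-C5 drops to a single bond. C5 is a methylene group between N1 and C6. C4 is an alkene carbon bearing the cyclopropyl ring and one hydrogen, and the drawing places C5 and that ring cis across the C4-C6 double bond. The energies are electronic, in the gas phase; each reaction energy is taken between the reactant and the product, each at its lowest located minimum; the geometries come from B3LYP-D3(BJ)/def2-SVP and stay the same at both levels. This step's reaction energy reads -19.1 kcal/mol at B3LYP-D3(BJ)/def2-SVP and -18.5 kcal/mol at B3LYP-D3(BJ)/def2-TZVP, a shift of +0.6 kcal/mol. Among the 279 steps counted for this class, the same change of level shifts the reaction energy by +1.6 kcal/mol in the median, by +0.6 kcal/mol to +2.5 kcal/mol in eight of ten; among those counted, this step lies at the lower end of that span. For a further step of this class, add 1.6 kcal/mol to the value at B3LYP-D3(BJ)/def2-SVP, and the result estimates that step's reaction energy at B3LYP-D3(BJ)/def2-TZVP; 1.0 kcal/mol is the margin (how far that span reaches from its median); the margin tells how well the one level can stand in for the other in this class, not how accurate either is. Worked on this step, -19.1 kcal/mol plus 1.6 kcal/mol makes -17.5 kcal/mol; at B3LYP-D3(BJ)/def2-TZVP the calculation gives -18.5 kcal/mol, 1.0 kcal/mol away, inside the margin.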